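The drawing `COC[C:7]#[N+:5][CH-:8][CH:10]=[C:6](C)[CH3:9]>>COC/[CH:7]=[N:5]/[CH:8]=[CH:10]\[C:6](C)=[CH2:9]` puts a methoxymethyl group on C7, the nitrile carbon, and two methyl groups on C6, one of them C9, which carries H9. C7 is triply bonded to N5, which bears the positive charge, and N5 is bonded to C8, a carbon with one hydrogen that bears the negative charge. C8 is joined to C10, and C10 is double-bonded to C6. The step drawn here, read from left to right, is a [1,6] shift of hydrogen from a methyl group, cis to the dipole on the far carbon of the vinyl group, to the nitrile carbon of a C-vinyl nitrile ylide, giving a 2-azatriene. Two bonds to H9 change: H9-C9 breaks and H9-C7 forms. C9-C6 rises to a double bond, C10-C8 rises to a double bond, and C6-C10 drops to a single bond. The triple bond to nitrogen at C7 becomes a double bond. The product `[CH2:9]=[C:6](C)/[CH:10]=[CH:8]\[N:5]=[CH:7]\COC` carries no formal charge; C7 now bears the former H9 beside the methoxymethyl group, and C9 is a methylene end with two hydrogens. One level throughout, B3LYP-D3(BJ)/def2-SVP, gas phase, geometries and harmonic frequencies included; in this class one molecule passes through the saddle point; each barrier is taken from the reactant at its lowest located minimum. To the electronic barrier is added the change in zero-point energy, the energy that a molecule's vibrations keep even at absolute zero. This step's correction, -2.2 kcal/mol, is the barrier with zero-point energy, 11.1 kcal/mol, less the electronic barrier, 13.3 kcal/mol. 166 steps counted for the class: a median correction of -2.2 kcal/mol, four in five between -2.5 kcal/mol and -2.0 kcal/mol; this step's correction lies inside that range. Take 2.2 kcal/mol off a further step's electronic barrier to estimate its barrier with zero-point energy; of the class's counted steps at least four in five lay within the margin, 0.3 kcal/mol. On this step the rule predicts 11.1 kcal/mol, the calculation finds 11.1 kcal/mol, 0.0 kcal/mol away, inside the margin.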